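What is "the barrier" of this step, when I keep seeing several numbers for one saddle point?

Let us begin with the ring of atoms in which the bonds change, and read it off the reaction as drawn: `CO/[CH:6]=[CH:5]/[CH2:7][B:2](OC)OC.FC[CH:4]=[O:8]>>CO[C@H:6]([CH:5]=[CH2:7])[C@@H:4](CF)[O:8][B:2](OC)OC`. Walk round it and you pass C6, C4, O8, B2, C7 and C5, then come back to C6. At the transition state these six atoms form a boat. As drawn, from left to right, this step is an allylboration of an aldehyde.

Two bonds form, C6-C4 and B2-O8, and C7-B2 breaks. Inside the ring, C5-C7 rises to a double bond, C6-C5 drops to a single bond and O8-C4 drops to a single bond. The methoxy group stays on C6, the fluoromethyl group stays on C4, and the two methoxy groups on boron stay there too. Two molecules go in and one comes out.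

So, how high does the saddle point lie? What happens to that height when the kind of energy changes? And from which starting point is it measured?

We need a convention to begin with: the level is ωB97M-V/def2-TZVP//B3LYP-D3(BJ)/def2-SVP in the gas phase and the energies are given in electronic energy, unless something else is named; a barrier is counted from the separated molecules. Start on the bottom rung of the ladder, the bare electronic height, where the calculation gives a barrier in electronic energy above the separated molecules at ωB97M-V/def2-TZVP//B3LYP-D3(BJ)/def2-SVP in the gas phase that comes to 12.6 kcal/mol. One rung on, the saddle point carries a barrier in electronic energy with zero-point energy above the separated molecules at ωB97M-V/def2-TZVP//B3LYP-D3(BJ)/def2-SVP in the gas phase that comes to 14.4 kcal/mol. The following rung is enthalpy, with a barrier in enthalpy above the separated molecules at ωB97M-V/def2-TZVP//B3LYP-D3(BJ)/def2-SVP in the gas phase that comes to 13.2 kcal/mol. Free energy comes next, and here the calculation reports a barrier in free energy (harmonic, 1 atm) above the separated molecules at ωB97M-V/def2-TZVP//B3LYP-D3(BJ)/def2-SVP in the gas phase that comes to 29.4 kcal/mol.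

Then there is the treatment of the low modes. The treatment after Grimme gives each vibration an entropy between that of a harmonic oscillator and that of a free rotor, the closer to the rotor the softer the vibration, while zero-point energy and enthalpy stay harmonic. Treated that way, the same saddle point shows a barrier in free energy (low modes after Grimme, 1 atm) above the separated molecules at ωB97M-V/def2-TZVP//B3LYP-D3(BJ)/def2-SVP in the gas phase that comes to 29.0 kcal/mol.

One setting remains on this ladder, the standard state. Taken to the other standard state, the harmonic treatment gives a barrier in free energy (harmonic, 1 M) above the separated molecules at ωB97M-V/def2-TZVP//B3LYP-D3(BJ)/def2-SVP in the gas phase that comes to 27.5 kcal/mol. With the low modes after Grimme, the same move gives a barrier in free energy (low modes after Grimme, 1 M) above the separated molecules at ωB97M-V/def2-TZVP//B3LYP-D3(BJ)/def2-SVP in the gas phase that comes to 27.1 kcal/mol.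

Now the starting point of the count. Everything up to here began from the separated molecules. The two partners can also meet in a complex, which is a starting point of its own. Measured from there, the calculation finds a barrier in electronic energy above the complex of the two partners at ωB97M-V/def2-TZVP//B3LYP-D3(BJ)/def2-SVP in the gas phase that comes to 17.7 kcal/mol. Its free-energy companion is a barrier in free energy (harmonic, 1 atm) above the complex of the two partners at ωB97M-V/def2-TZVP//B3LYP-D3(BJ)/def2-SVP in the gas phase that comes to 22.5 kcal/mol.

How far apart do the two zeros lie? Counted from the complex of the two partners the barrier in electronic energy at B3LYP-D3(BJ)/def2-SVP in the gas phase is 8.9 kcal/mol higher than counted from the separated molecules. The depth of the complex is no sharp number here: in a double-zeta basis close partners borrow each other's basis functions, and that lowers both the complex and the transition state by a few kcal/mol against the separated molecules.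

Where does the step lead? The path ends with a reaction energy in electronic energy between the minima at the two ends of the path at ωB97M-V/def2-TZVP//B3LYP-D3(BJ)/def2-SVP in the gas phase that comes to -34.9 kcal/mol. The step also shows a reaction energy in electronic energy between the minima at the two ends of the path at B3LYP-D3(BJ)/def2-SVP in the gas phase that comes to -33.7 kcal/mol.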